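What can be read off the drawing before any number is asked for? The reactant `N[c:8]1[c:3](O)[c:2](=O)[c:4]1=O` is a ring of four carbons. C8 bears an amino group and C3 a hydroxy group. C2 and C4 each carry a carbonyl oxygen and are joined to one another. The product `N[C:8]([C:3](O)=[C:2]=O)=[C:4]=O` is an open chain, in which C2 and C4 have become the middle carbons of two ketene units, one attached to C3 and one to C8. One bond breaks, C2-C4, and no atom moves from one carbon to another. The whole change is `N[c:8]1[c:3](O)[c:2](=O)[c:4]1=O>>N[C:8]([C:3](O)=[C:2]=O)=[C:4]=O`.

What would one say of the climb from the drawing alone? The forecaster reasoned that opening a small ring should ease the loss of the bond. It reasoned also that the amino and hydroxy groups feed electron density into the two carbonyl groups and so tie the ring together. The open chain was expected to lose that cyclic delocalisation and to get little back from its own conjugation. The forecaster concluded that the product would lie above the reactant and that the barrier would exceed that of a ring without these groups. With the product that much above the reactant, the energy maximum was expected to come only once the ring bond is long and the carbonyl groups are close to their ketene arrangement. The forecaster pictured bond breaking and the making of the new pi bonds as a single coupled motion, so no resting place on the way was expected.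

Before any of this can be tested, the conventions have to be known. On the energies, barriers are counted from the minimum at the reactant end of the path; unless something else is named they are given in electronic energy, in the gas phase, at B3LYP-D3(BJ)/def2-SVP. On the bonds, by bond order is meant the Wiberg bond order in the IAO basis.

Where does the ring bond stand at the start of the stretch that matters? There the thing to look at is the distance between the two carbonyl carbons: 2% into the stretch of the path in which the bonds change, the electronic energy at B3LYP-D3(BJ)/def2-SVP in the gas phase stands at 11.6 kcal/mol above the minimum at the reactant end of the path; C2-C4 is 1.61 Å long (bond order 0.83).

The next thing to know is where the energy stops climbing, and what is left of the ring bond at that place. The top of the path is the point to inspect: 78% into that stretch the energy stands at 38.6 kcal/mol; C2-C4 is 2.33 Å long (bond order 0.20). And where does the saddle point lie? In the calculation, the transition state comes at 78% of the stretch of the path in which the bonds change. As to its position, the blind forecast that the transition state would be late holds: judged by how far the bond changes have come, the transition state is late.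

Does anything interrupt the path between the two ends? The forecast that the path would run in one stage holds: along the path the bonds change in one stage.

How high is the climb, then? The path's own level yields a 38.6 kcal/mol barrier in electronic energy above the minimum at the reactant end of the path at B3LYP-D3(BJ)/def2-SVP in the gas phase. A sceptic asks for a second opinion on the same geometries, and this comes out as a 41.7 kcal/mol barrier in electronic energy above the minimum at the reactant end of the path at ωB97M-V/def2-TZVP//B3LYP-D3(BJ)/def2-SVP in the gas phase. Concerning the height, the blind forecast of 38.0 kcal/mol for the barrier in electronic energy above the minimum at the reactant end of the path at B3LYP-D3(BJ)/def2-SVP in the gas phase was 0.6 kcal/mol too low, which counts as a hit.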